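Student: In this five-membered ring the hydroxyl group ends up on a different carbon. How does that go, and how high is the climb?

Tutor: Let us begin with what the drawing tells us, and take it slowly. The step we are looking at is `N[C:1]1([OH:2])[N:9]=[CH:8][C-:4]=[NH+:3]1>>N[c:1]1[n:9][cH:8][c:4]([OH:2])[nH:3]1`. The ring as drawn has five members. C1 carries two groups, the amino group and the hydroxyl group with O2, and it has N3 and N9 as ring neighbours. C4 carries no group at all: its neighbours are N3 and C8, and it bears the formal negative charge. N3 bears the formal positive charge and a hydrogen. C1 and C4 are both bonded to N3, so O2 travels between two ring atoms that share one neighbour.

Now compare the two sides. On the right O2 sits on C4, the amino group is still on C1, and the formal charges are gone. So C4-O2 forms and C1-O2 breaks. Around the ring, C1-N9 rises to a double bond and C4-C8 rises to a double bond, while C8-N9 drops to a single bond and N3-C4 drops to a single bond. Those are the bonds to watch.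

To follow the path we need two conventions. The level is B3LYP-D3(BJ)/def2-SVP in the gas phase and the energies are given in electronic energy, unless something else is named; a barrier is counted from the minimum at the reactant end of the path. By bond order is meant the Wiberg bond order in the IAO basis, by charge the IAO charge.

Keep your eye on O2 and its two carbons, C1 and C4. At 25% of the stretch of the path in which the bonds change the electronic energy at B3LYP-D3(BJ)/def2-SVP in the gas phase is 54.1 kcal/mol above the minimum at the reactant end of the path, with C4-O2 at 2.22 Å (bond order 0.26), C1-O2 at 1.94 Å (0.48). Where does the transition state lie? The transition state comes at 31% of the stretch of the path in which the bonds change. How high is it? The climb comes out as a barrier of 56.4 kcal/mol in electronic energy above the minimum at the reactant end of the path at B3LYP-D3(BJ)/def2-SVP in the gas phase. Beside that figure stands a barrier of 58.7 kcal/mol in electronic energy above the minimum at the reactant end of the path at ωB97M-V/def2-TZVP//B3LYP-D3(BJ)/def2-SVP in the gas phase. How far have the bond changes come at that saddle point? Judged by how far the bond changes have come at the transition state, 50% on average (under 40% early, over 60% late), the transition state is central; the per cent of the stretch says where it lies on the way, which is another measure. The path has a single stage.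

Now return to O2, C4 and C1 once more. At 75% of the stretch of the path in which the bonds change the electronic energy at B3LYP-D3(BJ)/def2-SVP in the gas phase is 18.3 kcal/mol above the minimum at the reactant end of the path, with C4-O2 at 1.52 Å (bond order 0.88), C1-O2 at 2.62 Å (0.04). At 75% of that stretch the path is not yet at its end: the energy there lies 74.1 kcal/mol above the minimum at the product end of the path. The step has a reaction energy in electronic energy between the minima at the two ends of the path at B3LYP-D3(BJ)/def2-SVP in the gas phase that comes to -55.8 kcal/mol.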